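In `C/[C:9](CC#N)=[S+:4]\[O-:6].FC(F)(F)[C:3]#[C:5]C(F)(F)F>>C[C@@:9]1(CC#N)[S:4][O:6][C:5](C(F)(F)F)=[C:3]1C(F)(F)F` the bonds to be made are C9-C3 and O6-C5, while C9-S4 drops to a single bond and C3-C5 drops to a double bond. The step drawn here, read from left to right, is a 1,3-dipolar cycloaddition of a sulfine (a thiocarbonyl oxide) to an alkyne.

The sulfine `C/[C:9](CC#N)=[S+:4]\[O-:6]` is a neutral molecule with separated formal charges: S4 bears the positive charge and O6 the negative one. S4 has two neighbours, C9 and O6, and O6 is terminal. The three atoms C9, S4 and O6 thus form a chain, and its two ends, C9 and O6, are the atoms that receive new bonds. C9 is double-bonded to S4 and carries two carbon substituents, a methyl group and a cyanomethyl group. The cyano group stands one methylene away from C9 and appears unchanged in the product.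

The alkyne `FC(F)(F)[C:3]#[C:5]C(F)(F)F` is symmetrical as drawn: C3 and C5 are joined by the triple bond, and each carries one trifluoromethyl group and nothing else. The two alkyne carbons are alike in constitution, and the labels alone tell which one meets which end of the sulfine: C3 goes to C9, and C5 goes to O6.

The product `C[C@@:9]1(CC#N)[S:4][O:6][C:5](C(F)(F)F)=[C:3]1C(F)(F)F` contains a five-membered ring, running C9, S4, O6, C5, C3 in that order. New in it are the ring bonds C9-C3 and O6-C5, with the double bond C3-C5 inside the ring. C9 is a saturated stereocentre bearing the methyl group, the cyanomethyl group, S4 and C3, and the formal charges on S4 and O6 are gone. C5 bears O6 and C3 bears C9, each with its trifluoromethyl group.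

Counted from the separated molecules: electronic energies, gas phase, geometries from B3LYP-D3(BJ)/def2-SVP throughout. This step's barrier is 16.4 kcal/mol at B3LYP/def2-SVP and 6.8 kcal/mol at B3LYP-D3(BJ)/def2-SVP: it moves by -9.6 kcal/mol. Of its class 511 steps are computed alike: for them that move has a median of -8.9 kcal/mol, and eight of ten lie between -10.6 kcal/mol and -6.8 kcal/mol: this step lies inside that span. What to allow for on a next step of this class computed alike: 2.1 kcal/mol around the barrier at B3LYP/def2-SVP with the class's median added, as in eight of ten or more of these steps. For this step the sum is 7.5 kcal/mol and the barrier at B3LYP-D3(BJ)/def2-SVP 6.8 kcal/mol: 0.7 kcal/mol apart, within the allowance. Oxidised sulfur needs a larger basis than def2-SVP. B3LYP-D3(BJ)/def2-SVP puts this step's barrier too low: on the same geometries ωB97M-V/def2-TZVP gives 16.9 kcal/mol.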